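The methoxy member is drawn as `c1ccc([N+:3](=[CH2:4])[O-:2])cc1.CO[CH:5]=[CH2:6]>>CO[C@H:5]1[CH2:4][N:3](c2ccccc2)[O:2][CH2:6]1`, and the methyl member as `c1ccc([N+:3](=[CH2:4])[O-:2])cc1.C[CH:5]=[CH2:6]>>C[C@@H:5]1[CH2:4][N:3](c2ccccc2)[O:2][CH2:6]1`.

As drawn, from left to right, either reaction is a 1,3-dipolar cycloaddition of a nitrone to an alkene.

Both reactions start from the same nitrone: N3 carries a phenyl ring and the formal positive charge, O2 carries the formal negative charge, and C4 is a methylene carbon double-bonded to N3. The atoms O2, N3 and C4 make up the dipole. The partner in each case is a terminal alkene, methoxyethene in the methoxy member and propene in the methyl member, with a methylene end at C6 and one hydrogen and the substituent at C5. Two new bonds form, C4-C5 and O2-C6, so the ends of the dipole join the ends of the alkene. C4-N3 drops to a single bond, and C5-C6 drops to a single bond. The one group that is changed stands on C5: a methoxy group, bound through its oxygen, in the methoxy member, and a methyl group in the methyl member. It is attached directly to an atom that gains a bond. Each product is a neutral five-membered ring running through N3, O2, C6, C5 and C4. The phenyl ring stays on N3, and C5, now a ring carbon and a stereocentre, keeps the group that marks its member.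

For either member a barrier is the height above the separated molecules; every barrier below is an electronic energy in the gas phase; the energies at both levels rest on the geometries optimised at B3LYP-D3(BJ)/def2-SVP; two barriers that lie 1.0 kcal/mol or less apart count as too close to call. For the methoxy member the barrier at B3LYP-D3(BJ)/def2-SVP is 9.8 kcal/mol, for the methyl member it is 5.4 kcal/mol; between the two lies a gap of 4.4 kcal/mol, the methyl member being the lower. The methoxy member's barrier stands at 16.1 kcal/mol and the methyl member's at 11.3 kcal/mol at ωB97M-V/def2-TZVP; between the two lies a gap of 4.8 kcal/mol, the methyl member being the lower. From B3LYP-D3(BJ)/def2-SVP to ωB97M-V/def2-TZVP the methoxy member's barrier moves by +6.3 kcal/mol and the methyl member's by +5.9 kcal/mol; the gap between the two, counted as the methyl member's barrier less the methoxy member's, changes from -4.4 kcal/mol to -4.8 kcal/mol, by 0.4 kcal/mol. With 203 pairs of 275 reactions of this class counted, 5.3 kcal/mol is the median size of a barrier's move and 0.6 kcal/mol that of a gap's; eight of ten gaps move by 1.1 kcal/mol or less; the order that is called at B3LYP-D3(BJ)/def2-SVP, in 133 pairs, stands at ωB97M-V/def2-TZVP in 106, is turned round in none and is too close to call in 27; this pair is one of those counted. If a further pair of this class is in question, take the gap at B3LYP-D3(BJ)/def2-SVP as the estimate of the gap at ωB97M-V/def2-TZVP, usually to within 1.1 kcal/mol; a barrier by itself moves by 5.3 kcal/mol in the median, at least twice as far as a gap (0.6 kcal/mol); these numbers leave aside how near either level comes to the truth. This pair's gap moves by 0.4 kcal/mol, within the allowance of 1.1 kcal/mol; and the order stands: the lower barrier is the methyl member's at B3LYP-D3(BJ)/def2-SVP and at ωB97M-V/def2-TZVP.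

How often such an estimate holds was counted on some computed cases of the class; for further cases it may hold less often.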